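The first side of this chain of steps holds two molecules. One is `[H]/N=[CH:8]/C`, an imine whose carbon, C8 in the labelled drawing `[H]/N=[CH:8]/C`, bears a methyl group and the hydrogen H8. Its partner is `C=C(C)N`, labelled `C[C:7](=[CH2:2])[NH2:4]`: a carbon-carbon double bond joins C7 to the methylene carbon C2, and C7 also bears a methyl group and the amino nitrogen N4. What the opening step does to this pair is an exchange of substituents between two carbons: in step 1 C7-H8 and N4-C8 form and C8-H8 and C7-N4 break. The imine double bond and the carbon-carbon double bond are drawn alike on both sides of the step, and both methyl groups stay where they are drawn. The reacting atoms, C8, H8, C7 and N4, form a ring of four atoms at the saddle point.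

What is available for each step is three pictures, the reactant side, the saddle point and the product side, with nothing between them. How far has each of the four bonds come in the middle picture? On the quantities used for this, bond orders are Wiberg bond orders in the IAO basis and charges are IAO charges, at B3LYP-D3(BJ)/def2-SVP on the data set's geometries. The optimised geometry has lengths of 1.37 Å for C7-H8 and 1.63 Å for N4-C8 and 1.56 Å for C8-H8 and 1.51 Å for C7-N4 at the saddle point of step 1. For the two forming bonds, the calculation assigns a bond order of 0.48 for C7-H8 and a bond order of 0.71 for N4-C8. The two breaking bonds show a bond order of 0.31 for C8-H8 and a bond order of 0.88 for C7-N4.

The product side of the first step holds two molecules, `C=CC` and `[H]/N=[C:8](/C)[NH2:4]`. In `C[CH:7]=[CH2:2]` C7 carries the former H8 where the amino group stood, and its double bond to C2 is drawn as in the reactant; this is propene. In `[H]/N=[C:8](/C)[NH2:4]` C8 is bonded to two nitrogens, to the imine nitrogen by a double bond and to N4 by a single one, and it keeps its methyl group: an amidine.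

Which of several like atoms carries a label into the next step is our convention, no finding; otherwise an atom keeps its label throughout.

The second step takes these two molecules as its reactants. In step 2 C8-C7 and N4-C2 form and C8-N4 breaks. Set side by side, the drawings show the two alkene carbons placed between C8 and N4 in the product: C8 is bonded to C7, C7 to C2, and C2 to N4. The C7-C2 bond, double in propene, drops to a single bond in the product. The reacting atoms C8, C7, C2 and N4 form a ring of four atoms at the saddle point. How evenly are the two new bonds developed in that picture, and what remains there of the bond between C8 and N4? The computed structure has lengths of 1.91 Å for C8-C7 and 1.92 Å for N4-C2 and 1.55 Å for C8-N4 at the saddle point of step 2. The two new bonds come out with a bond order of 0.52 for C8-C7 and a bond order of 0.51 for N4-C2. Beside them stand a bond order of 0.83 for C8-N4 and a bond order of 1.25 for C7-C2.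

The product is a single molecule, `[H]/N=C(/C)C(C)CN`, labelled `[H]/N=[C:8](/C)[CH:7](C)[CH2:2][NH2:4]`. Its imine carbon C8 bears a methyl group and the carbon C7; C7 bears a methyl group, the former H8 and the methylene carbon C2; C2 bears the amino nitrogen N4. None of the five species is drawn with a ring. From the first structure to the last, by the labels: C7-H8, C8-C7 and N4-C2 are there at the end and were not at the start; C8-H8 and C7-N4 were there at the start and are not at the end; N4-C8 forms and breaks again on the way. Does either step have a further saddle point of its own? The calculations discussed do not address that question.

What does the energy profile of the whole chain look like? A barrier counts from the side before its step, each molecule optimised on its own; all energies are electronic energies, without zero-point or thermal corrections, at B3LYP-D3/TZVP in the gas phase. A trained classifier tied each saddle point to its reaction in the RGD1 data set, which reports no path followed from any of them at a DFT level; the energies, at B3LYP-D3/TZVP, are the set's own; bond orders and charges are ours, at B3LYP-D3(BJ)/def2-SVP on its geometries. The data set computed each step by itself, as a separate entry. Laying them end to end is our doing: one entry's product side is the next entry's reactant side, and its energies in the two entries agree within 0.05 kcal/mol. Nothing in the numbers says that a molecule would take this road. The profile in kcal/mol, heights counted from the starting molecules: step 1, a barrier of 78.8 to a saddle point at 78.8, products at -8.4; step 2, a barrier of 66.1 to a saddle point at 57.7, product at -17.5. Of its two saddle points: no point of this chain lies higher than the saddle point of step 1, 78.8 kcal/mol above the starting molecules. For the second saddle point the bookkeeping is explicit: the saddle point of step 2 lies 57.7 kcal/mol above the starting molecules: the products of step 1 lie 8.4 kcal/mol below the starting molecules, and step 2's barrier of 66.1 kcal/mol comes on top of that. As for the final side, the end of this chain lies 17.5 kcal/mol below the starting molecules. On the comparison of the two steps, the largest barrier, 78.8 kcal/mol, is step 1's, and no rise to a later saddle point is larger: judged by electronic energy, step 1 is the slowest step of this chain.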